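In `CC/[CH:7]=[N+:6](/C)[O-:2].C[CH:5]=[S:9]>>CC[C@H:7]1[N:6](C)[O:2][C@@H:5](C)[S:9]1`, C7 carries an ethyl group and one hydrogen, and N6 beside it carries a methyl group, while C5 carries a methyl group and one hydrogen. As drawn, from left to right, this step is a 1,3-dipolar cycloaddition of a nitrone to a thiocarbonyl group.

What are the two molecules on the left? One is the nitrone, in which C7 is double-bonded to N6, N6 bears a formal positive charge, and O2 on N6 bears a formal negative charge. The other is a small thiocarbonyl compound, with C5 double-bonded to S9.

What stands on the right? The product is one molecule with no formal charges: a saturated five-membered ring of one sulfur, one oxygen, one nitrogen and two carbons.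

Which bonds are new, and which are gone? Two bonds form: C7-S9 and O2-C5. C7-N6 drops to a single bond, and S9-C5 drops to a single bond.

What do the former double-bond carbons hold in the product? C7 holds the ethyl group, one hydrogen, N6 and S9. C5 holds the methyl group, one hydrogen, O2 and S9. Each is drawn as a stereocentre.

By reaction energy is meant the difference between the separate, relaxed molecules of the two sides; one set of geometries, optimised at B3LYP-D3(BJ)/def2-SVP, serves both levels; the comparison is of electronic energies in the gas phase.

This step's reaction energy reads -30.1 kcal/mol at B3LYP-D3(BJ)/def2-SVP and -24.2 kcal/mol at B3LYP-D3(BJ)/def2-TZVP; the shift is +5.9 kcal/mol.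

Over 40 counted steps of this class, the median shift is +5.3 kcal/mol and eight of ten fall between +4.3 kcal/mol and +7.0 kcal/mol; this step, one of those counted, lies inside that span.

For a further step in this class, the reaction energy at B3LYP-D3(BJ)/def2-TZVP is estimated as the one at B3LYP-D3(BJ)/def2-SVP plus 5.3 kcal/mol, usually to within 1.7 kcal/mol, that span's farthest reach from its median; it is the shift's spread that the margin measures: how near either level comes to the true value is another matter.

For this step the rule yields -30.1 kcal/mol plus 5.3 kcal/mol, that is -24.8 kcal/mol; the value computed at B3LYP-D3(BJ)/def2-TZVP is -24.2 kcal/mol; 0.6 kcal/mol apart, inside the margin.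

How often such an estimate holds was counted on some computed cases of the class; for further cases it may hold less often.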